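`c1cc(-c2ccncc2)c[c:1]([N+:9]#[C-:8])c1`

Ring carbon C1 of a benzene ring bears an isocyano group, with nitrogen N9 bonded to the ring and carbon C8 at the open end of the group, in the reaction `c1cc(-c2ccncc2)c[c:1]([N+:9]#[C-:8])c1>>c1cc(-c2ccncc2)c[c:1]([C:8]#[N:9])c1`. The step drawn here, read from left to right, is a rearrangement of an isocyanide to a nitrile. The reactant holds two six-membered rings joined by a single carbon-carbon bond: the benzene ring and a pyridine ring. The pyridine ring is attached through the carbon para to its ring nitrogen. On the benzene ring, the carbon bearing the pyridine ring is meta to C1, with one unsubstituted ring carbon between the two. Both ring neighbours of C1 carry hydrogen and no substituent, so the isocyano group is the one group on C1 and the reacting atoms have no other substituent next to them. As drawn, N9 and C8 are joined by a triple bond, N9 bears a positive formal charge and C8 bears a negative formal charge. N9 has two bonded neighbours, C1 and C8, and C8 has N9 alone. The pyridine nitrogen bears no formal charge and is not among the reacting atoms. The step involves one molecule, and every atom of the reactant is found in the product. Two bonds change: C1-N9 breaks and C1-C8 forms. The triple bond between the two atoms of the group is drawn on both sides of the arrow. The product carries a cyano group on C1, with C8 now bonded to the ring, N9 at the open end of the group and both formal charges gone. In this class one molecule passes through the saddle point; level, geometries and harmonic frequencies: B3LYP-D3(BJ)/def2-SVP, gas phase; both barriers count from the reactant at its lowest located minimum. Vibrations keep half a quantum each even at absolute zero: the zero-point energy; its change on the way to the saddle point goes into the barrier. This reaction's barrier: 42.2 kcal/mol in electronic energy, 40.6 kcal/mol with zero-point energy; the correction is -1.6 kcal/mol. 192 reactions of the class are counted: their median correction is -1.6 kcal/mol, and four of five run from -1.8 kcal/mol to -1.6 kcal/mol. A margin of 0.2 kcal/mol around the electronic barrier less 1.6 kcal/mol took in at least four in five of these reactions: keep it for a further reaction. 42.2 kcal/mol less 1.6 kcal/mol leaves 40.6 kcal/mol; computed: 40.6 kcal/mol; the gap, 0.0 kcal/mol, lies inside the margin.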